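`C[C:9]#[N+:8][O-:5].O=C1C=C(Br)C(=O)[CH:3]=[CH:6]1`

The two ring carbons that react in the quinone, C3 and C6, each carry a single hydrogen, and a double bond joins them. Each is also bonded to a carbonyl carbon of the ring. The carbonyl carbon on C3 has the bromine-bearing ring carbon as its other ring neighbour, whereas the carbonyl carbon on C6 has the unsubstituted ring carbon of the second double bond as its other ring neighbour. That second double bond carries the bromine, and its bromine-bearing carbon lies two bonds from C3. The molecule is the bromobenzoquinone `O=C1C=C(Br)C(=O)[CH:3]=[CH:6]1`, a six-membered ring with two carbonyl groups and two double bonds.

Its partner, acetonitrile oxide, is drawn as `C[C:9]#[N+:8][O-:5]`. A methyl group sits on C9, a triple bond joins C9 to N8, and O5 is bonded to N8. As drawn, N8 bears a formal positive charge and O5 a formal negative charge.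

In the reaction, two new sigma bonds form in the same step: C9-C6 forms at one end of the quinone double bond, and O5-C3 forms at the other. In that step C9-N8 drops to a double bond and C6-C3 drops to a single bond.

The product is `C[C:9]1=[N:8][O:5][C@@H:3]2C(=O)C(Br)=CC(=O)[C@H:6]12`, and it carries no formal charges. A new ring of five atoms, C9, N8, O5, C3 and C6, is fused to the six-membered ring, and the two rings share C3 and C6. The methyl group stays on C9. C3 and C6 each keep their hydrogen, and both are drawn as stereocentres. Both carbonyl groups survive in the six-membered ring, and the bromine stays on its double bond, on the carbon nearer the oxygen-bearing C3.

As drawn, this reaction is a 1,3-dipolar cycloaddition of a nitrile oxide to an alkene; a card of that class is counted over 54 such reactions that we have computed ourselves, each with a path that joins its two ends; all of them pair a nitrile oxide with a doubly activated cyclic alkene; the same holds of this reaction, which is not one of them. A barrier counts from the separated molecules; all energies are electronic, at ωB97M-V/def2-TZVP//B3LYP-D3(BJ)/def2-SVP in the gas phase. The card's median barrier, 7.4 kcal/mol, serves as the estimate for this reaction; eight of ten of the card's barriers lie between 5.1 kcal/mol and 12.6 kcal/mol. Tried on its own members, each left out in turn, the median of the others misses the calculated barrier by 2.3 kcal/mol on the mean; 56% of these estimates lie within two kcal/mol. Computed for this reaction itself, the barrier is 7.6 kcal/mol. This barrier lies inside the span in which eight of ten of the card's barriers lie. At 0.2 kcal/mol too low, the estimate's miss is smaller than the card's mean error of 2.3 kcal/mol. At the saddle point, C9-C6 measures 2.11 Å to 2.24 Å in eight of ten of the card's reactions; the estimate, their median, is 2.16 Å, the calculated length 2.14 Å, 0.02 Å apart; O5-C3 measures 2.20 Å to 2.38 Å in eight of ten of the card's reactions; the estimate, their median, is 2.29 Å, the calculated length 2.23 Å, 0.06 Å apart. Which of the two forming bonds is the longer, the estimate has right: O5-C3. By how far its bonds have changed, this is an early transition state.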